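In the azide `C=C[N:8]=[N+:2]=[N-:5]` a vinyl group sits on N8, the substituted end of a chain that runs from N8 through N2 to the terminal nitrogen N5. In the alkyne `FC(F)[C:3]#[CH:9]` a difluoromethyl group sits on C3, and the other alkyne carbon, C9, bears only hydrogen. The ends of the azide chain can meet the two alkyne carbons in two ways, and two new bonds must form on either path. Each path closes a five-membered ring of three nitrogens and two carbons, with the vinyl group still on N8 and the difluoromethyl group still on C3. The substituted carbon at terminal nitrogen path is drawn as `C=C[N:8]=[N+:2]=[N-:5].FC(F)[C:3]#[CH:9]>>C=C[n:8]1[n:2][n:5][c:3](C(F)F)[cH:9]1`. Here N8-C9 and N5-C3 form, and the product `C=C[n:8]1[cH:9][c:3](C(F)F)[n:5][n:2]1` has C9 between the two substituted ring atoms. The substituted carbon at substituted nitrogen path is drawn as `C=C[N:8]=[N+:2]=[N-:5].FC(F)[C:3]#[CH:9]>>C=C[n:8]1[n:2][n:5][cH:9][c:3]1C(F)F`. Here N8-C3 and N5-C9 form, and in the product `C=Cn1nncc1C(F)F` the two groups sit on neighbouring ring atoms.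

The forecaster reasoned that the difluoromethyl group would draw electron density out of the alkyne. It reasoned that the terminal nitrogen N5 would then be drawn to the bare carbon C9, and that this preference would be weak with a group that does not conjugate. Bonding C3 to N8 should set the two groups side by side and bring repulsion into the transition state, while bonding C3 to N5 should keep them apart. The forecaster judged that this repulsion would outweigh the weak preference. The forecaster expected that the substituted carbon at terminal nitrogen path would have the lower barrier.

Unless something else is named, an energy here is an electronic energy at ωB97M-V/def2-TZVP on geometries from B3LYP-D3(BJ)/def2-SVP in the gas phase and a barrier is counted from the separated molecules. The blind forecast that the substituted carbon at terminal nitrogen path would have the lower barrier does not hold: the barrier in electronic energy above the separated molecules at ωB97M-V/def2-TZVP//B3LYP-D3(BJ)/def2-SVP in the gas phase on the substituted carbon at substituted nitrogen path, 17.7 kcal/mol, and that on the substituted carbon at terminal nitrogen path, 18.5 kcal/mol, are about the same.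

For the transition states themselves, two further measures serve: by bond order is meant the Wiberg bond order in the IAO basis, by charge the IAO charge, at B3LYP-D3(BJ)/def2-SVP. How far have the new bonds come at each saddle point? In the calculation, N8-C9 has made 22% of its change in bond order at the transition state of the substituted carbon at terminal nitrogen path, and N5-C3 has made 21% of its change in bond order. Read side by side, N8-C9 and N5-C3 are about equally far along at the transition state of the substituted carbon at terminal nitrogen path. The other pair of bonds gives a matching account: N8-C3 has made 21% of its change in bond order at the transition state of the substituted carbon at substituted nitrogen path, and N5-C9 has made 24% of its change in bond order. Here too, N5-C9 and N8-C3 are about equally far along at the transition state of the substituted carbon at substituted nitrogen path. As for the position along the reaction coordinate, the transition state is early in both paths.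

The two barriers can now be set against each other. The barrier in electronic energy above the separated molecules at ωB97M-V/def2-TZVP//B3LYP-D3(BJ)/def2-SVP in the gas phase of the substituted carbon at terminal nitrogen path and that of the substituted carbon at substituted nitrogen path lie 0.8 kcal/mol apart, which counts as about the same. On this gap, the substituted carbon at substituted nitrogen path and the substituted carbon at terminal nitrogen path lie too close to name a winner.

The azide ends come next, and the two paths are about the same in the charge on N8 and the charge on N5, all at the transition state. The alkyne carbons are where the two saddle points can be told apart. One saddle point has a charge of -0.14 e on C9 at the transition state of the substituted carbon at terminal nitrogen path and a charge of -0.09 e on C3. The other has a charge of -0.05 e on C3 at the transition state of the substituted carbon at substituted nitrogen path and a charge of -0.18 e on C9.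

The two ring products can be compared as well. For these, the reaction energy in electronic energy between the separate, relaxed molecules of the two sides at ωB97M-V/def2-TZVP//B3LYP-D3(BJ)/def2-SVP in the gas phase on the substituted carbon at terminal nitrogen path, -76.7 kcal/mol, is lower than that on the substituted carbon at substituted nitrogen path, -74.6 kcal/mol. A second pair of barriers comes from the functional used for the geometries. The barrier in electronic energy above the separated molecules at B3LYP-D3(BJ)/def2-SVP in the gas phase on the substituted carbon at substituted nitrogen path, 11.1 kcal/mol, is lower than that on the substituted carbon at terminal nitrogen path, 12.6 kcal/mol.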